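In `o1c(ccc1)[C@H]1N=C(c2c(N1[C:1]([O:7][C:3](C)(C)[CH3:6])=[O:9])cccc2)c1ccccc1>>[C:3](=[CH2:6])(C)C.c12N([C@@H](c3occc3)N=C(c2cccc1)c1ccccc1)[C:1](=[O:7])[OH:9]`, O9-H6 has to form, and C3-O7 and C6-H6 have to break.

This is a loss of isobutene from a tert-butyl carbamate.

What stands on these atoms? C3 carries two methyl groups besides C6, and H6 is one of the hydrogens on C6. O7 links C3 to C1, the carbonyl carbon, and O9 is the carbonyl oxygen on C1. C1 also bears a ring nitrogen. That nitrogen belongs to a six-membered ring that holds an imine carbon with a phenyl group and a carbon with a furan ring, and this ring shares an edge with a benzene ring.

What else differs in the products? There, C1-O9 turns into a single bond, O7-C1 becomes a double bond and C3-C6 turns into a double bond.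

How long are the three bonds at the saddle point, set beside the drawn reactant and products? The two breaking bonds stand with C3-O7 at 1.47 Å at the reactant end and C6-H6 at 1.09 Å at the path's start. The optimised structure of the saddle point has 1.39 Å for O9-H6 and 2.17 Å for C3-O7 and 1.26 Å for C6-H6 at the saddle. The new bond comes to O9-H6 at 0.98 Å at the end of the path.

Which of the breaking bonds has changed further at the transition state, and how far has O9-H6 come? Throughout, GFN2-xTB yielded the Wiberg bond orders. The computation finds a bond order of 0.21 for C3-O7 at the saddle, beside a bond order of 0.54 for C6-H6 and a bond order of 0.28 for O9-H6.

And the bonds around C1 and C3 that change their order? They carry a bond order of 1.36 for C1-O9, a bond order of 1.43 for O7-C1 and a bond order of 1.36 for C3-C6.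

How high is the transition state? Both geometries and energies were taken from OrbMol v2, a neural network potential. The potential approximates ωB97M-V/def2-TZVPD. A small network trained on similar steps at the potential's target DFT level corrected each electronic energy. From here on, barriers start from the minimum on the reactant side, in gas-phase free energy (298 K, 1 atm, low modes treated after Grimme). The climb comes out as a barrier of 35.8 kcal/mol. One initial conformer stands behind the barrier.

Where does the step finish? The computation shows an energy of reaction of 7.9 kcal/mol from one end of the path to the other, with the products together as one complex. The thermal terms were taken from the uncorrected potential.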